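Which groups sit on or next to the reacting atoms, as drawn? The reaction is `C=[C:8](C)[CH:3]=O.C[CH2:1]C>>C[CH:1](C)[CH:3]=O.C=[CH:8]C`.

The bonds that change in this step: a carbon-carbon bond forms, a carbon-hydrogen bond forms, a carbon-carbon bond breaks and a carbon-hydrogen bond breaks; the members of its class, steps that start from two molecules, drawn from a public data set and recomputed here, share this pattern.

Membership goes by the changing bonds and by which of them share an atom, not by what else the molecules bear; the largest member has 10 non-hydrogen atoms.

What does each molecule bring to the reacting atoms? The first, `C=[C:8](C)[CH:3]=O`, is an aldehyde with a carbon-carbon double bond next to its formyl group. C3 is the formyl carbon: it bears one hydrogen and a doubly bonded oxygen. C8 bears a methyl group and a methylene end through the double bond, and it has no hydrogen. The single bond C8-C3 links the two double bonds. The second, `C[CH2:1]C`, is propane, which holds only single bonds. C1 is its central carbon and bears two methyl groups, H1 and one further hydrogen.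

Which bonds change between these atoms? C1-H1 breaks and C8-C3 breaks. H1-C8 forms and C1-C3 forms.

Which atoms make up the ring at the saddle point? C1, H1, C8 and C3 form a ring of four atoms there.

What is new in the products? In `C[CH:1](C)[CH:3]=O`, C1 bears the formyl group in place of H1. In `C=[CH:8]C`, which is propene, C8 bears the former H1 in place of the formyl group.

The two barriers are taken from the separated molecules; one level serves throughout, B3LYP-D3(BJ)/def2-SVP in the gas phase, for geometries and harmonic frequencies too; in this class two molecules meet at the saddle point.

The energy that vibrations keep at absolute zero, the zero-point energy, differs between starting point and saddle point: that difference is added to the electronic barrier.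

This step's barrier: 81.9 kcal/mol in electronic energy, 79.8 kcal/mol with zero-point energy; the correction is -2.1 kcal/mol.

85 steps of the class are counted: their median correction is -1.5 kcal/mol, and four of five run from -2.5 kcal/mol to -0.6 kcal/mol; this step's correction lies inside that range.

To estimate a further step of this class, take 1.5 kcal/mol off its electronic barrier and expect to be within 1.0 kcal/mol, as for at least four in five counted steps.

Here: 80.4 kcal/mol with the median correction, 79.8 kcal/mol by the calculation: 0.6 kcal/mol apart, inside the margin.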